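In `C=[C:7](C/[CH:4]=[C:8](\N)O)[N:6]=O>>C=[C:7]1C[CH:4]1[C:8](N)(O)[N:6]=O` the bonds to make are C7-C4 and C8-N6, the bond to break is C7-N6, and C8-C4 drops to a single bond. The steps classed with this one are steps that start from one molecule, taken from two public data sets and computed anew; they share one pattern of bonds with it: a carbon-carbon bond forms, a carbon-nitrogen bond forms, a carbon-nitrogen bond breaks and a carbon-carbon double bond becomes a single bond. The sorting looks at the changing bonds and at which of them share an atom, at nothing beyond in the molecule; the members hold up to 10 non-hydrogen atoms.

What is the reactant? It is an open chain of five carbon atoms with no ring. One end of the chain is a methylene group double-bonded to C7. C7 also bears the nitroso group through N6, and a methylene link joins C7 to C4. C4 carries one hydrogen and is double-bonded to C8, and C8 bears an amino group and a hydroxyl group.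

Where does the nitroso group go? It changes carbon, from C7 to C8, three bonds along the chain.

What is new in the product? C7-C4 closes a three-membered ring of C7, the methylene link and C4. C7 is now a ring atom with a double bond to its terminal methylene group. C4 is a ring atom bearing one hydrogen and C8. C8 stands outside the ring as a saturated carbon with the amino group, the hydroxyl group and the nitroso group.

Which atoms meet at the saddle point? There the reacting atoms C4, C7, N6 and C8 form a ring of four atoms.

Geometries from B3LYP-D3(BJ)/def2-SVP; on them electronic energies in the gas phase, barriers from the minimum at the reactant end of the path. Between B3LYP-D3(BJ)/def2-SVP and ωB97M-V/def2-TZVP this step's barrier moves by +4.2 kcal/mol: from 66.7 kcal/mol to 70.9 kcal/mol. That move has a median of -1.7 kcal/mol in its class (182 steps computed alike) and runs from -3.8 kcal/mol to +2.4 kcal/mol in eight of ten: this step lies over the upper end of that span. Here the allowance outweighs the class's median move, -1.7 kcal/mol; for a next step of this class computed alike, add the class's median to its barrier at B3LYP-D3(BJ)/def2-SVP and allow 4.1 kcal/mol either way for the barrier at ωB97M-V/def2-TZVP: of the steps counted, eight of ten or more bear that out. With nothing added this step's barrier at B3LYP-D3(BJ)/def2-SVP lies 4.2 kcal/mol from the one at ωB97M-V/def2-TZVP; the class's median brings it to 65.0 kcal/mol, which is 5.9 kcal/mol off: outside the allowance; here the barrier at B3LYP-D3(BJ)/def2-SVP taken as it is lies nearer than the sum. This step is itself among the 182 steps counted.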